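`N#C[c:2]1[cH:3][cH:4]o[cH:1]1.CC1(C)CC(C)(C)[C:9]1=[S:6]`

The bonds to account for are C4-C9, C1-S6 and C9-S6, and their atoms carry labels in the reaction as drawn: `N#C[c:2]1[cH:3][cH:4]o[cH:1]1.CC1(C)CC(C)(C)[C:9]1=[S:6]>>CC1(C)CC(C)(C)[C:9]12[C@H:4]1O[C@H:1]([C:2](C#N)=[CH:3]1)[S:6]2`. As drawn, from left to right, this step is a hetero-Diels-Alder reaction of a diene with a thiocarbonyl compound. The diene is a five-membered furan ring with a cyano group on C2. Its ring double bonds, C2-C1 and C4-C3, are joined through C3-C2, and the ring oxygen links the two diene ends, C1 and C4. Each of these ends carries one hydrogen. C1 stands beside the cyano-bearing C2, whereas C3 separates C4 from that carbon. The thiocarbonyl compound is a four-membered carbocycle whose C9 bears a double bond to sulfur, C9-S6. Four methyl groups stand on this ring, two on each of the ring carbons flanking C9. On the product side there is one molecule, `CC1(C)CC(C)(C)[C:9]12[S:6][C@@H:1]1O[C@H:4]2[CH:3]=[C:2]1C#N`. C4-C9 forms, and C1-S6 forms. C9-S6 drops to a single bond. C4-C3 and C2-C1 each drop to a single bond, and C3-C2 rises to a double bond. A six-membered ring closes through C1, C2, C3, C4, C9 and S6, and the ring oxygen bridges C1 and C4 across it. As drawn, sulfur ends up on the diene end beside the cyano-bearing carbon, and C9 on the other end. C9 becomes a spiro centre shared by the new ring and the four-membered ring. C1 and C4 are drawn as stereocentres. Both reaction energies are differences between the separate, relaxed molecules of the two sides, product side less reactant side; energies, geometries and harmonic frequencies alike come from B3LYP-D3(BJ)/def2-SVP, gas phase; in this class two molecules become one; free energies are for ideal gases at 298.15 K, each species at 1 atm; the entropy term of a correction is minus that temperature times the change of entropy, so a loss of entropy gives it a plus sign. The correction of this step is +17.7 kcal/mol: its reaction energy is -3.5 kcal/mol in electronic energy and 14.2 kcal/mol in free energy. The entropy term alone comes to +15.7 kcal/mol: the product is one molecule where two moved and turned freely, and that motion is now vibration; the remaining +2.0 kcal/mol of the correction comes from zero-point energy and thermal enthalpy. Taking every class together, over 30,148 computed steps in which two molecules become one, none larger than 28 non-hydrogen atoms, +18.1 kcal/mol is the median correction, and from +16.0 kcal/mol to +19.8 kcal/mol lie four in five; a step of an unknown class can go by the rule by the count of molecules: add 18.1 kcal/mol to its electronic reaction energy, with a margin of 2.1 kcal/mol. That count is mostly of cycloadditions, though, and a whole class of any kind can lie outside its margin, often at about 15 kcal/mol. Among 160 counted steps of this class the median correction is +17.9 kcal/mol; +16.9 kcal/mol to +18.9 kcal/mol holds four in five; this step lies inside that range. The class's own rule puts the reaction energy in free energy of a further step of the class at its electronic reaction energy plus 17.9 kcal/mol, margin 1.0 kcal/mol (how far that range reaches from its median: at least four in five of the counted steps stay within that margin); the margins told here describe the correction's spread, not the reaction energy's accuracy. Here the rule by the count of molecules yields 14.6 kcal/mol and the calculation 14.2 kcal/mol: a gap of 0.4 kcal/mol, inside that rule's margin of 2.1 kcal/mol. The class's rule on this step: -3.5 kcal/mol plus 17.9 kcal/mol gives 14.4 kcal/mol, which lies 0.2 kcal/mol from the computed 14.2 kcal/mol, inside the class's margin of 1.0 kcal/mol; here the class's rule comes nearer.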